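Student: In `[H]/N=[C:8]1\[O:5][CH:9]=CC[N:6]1C>>C[N:6]1CC=[CH:9]1.N=[C:8]=[O:5]`, which bonds change, and how far does the barrier depend on the kind of calculation?

Tutor: Start with the bonds to be made and broken: N6-C9 has to form, and C9-O5 and N6-C8 have to break. Sorted by what happens to the bonds, this step stands with steps that start from one molecule, from two public data sets, recomputed alike, in which likewise a carbon-nitrogen bond forms, a carbon-nitrogen bond breaks, a carbon-oxygen bond breaks and a carbon-oxygen single bond becomes a double bond. Of a structure only the changing bonds, and which of them have an atom in common, decide on membership; 10 non-hydrogen atoms is the largest member's size.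

The reactant is a six-membered ring of C8, O5, C9, a second alkene carbon, a methylene carbon and N6. O5 links C8 to C9, and C9 carries one hydrogen and a double bond to that second alkene carbon. N6 carries a methyl group and links the methylene carbon to C8. Outside the ring, C8 carries a double bond to a nitrogen that bears one hydrogen, so C8 is bonded to three heteroatoms: O5, N6 and that nitrogen. At the saddle point the reacting atoms N6, C9, O5 and C8 form a ring of four atoms. N6-C9 closes a four-membered ring of N6, C9, the second alkene carbon and the methylene carbon, and in this ring N6 bears the methyl group and C9 its one hydrogen. C8-O5 rises to a double bond, and C8, O5 and the outer nitrogen come away as the second product, isocyanic acid, with C8 double-bonded to both its neighbours.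

The geometries come from B3LYP-D3(BJ)/def2-SVP; the barriers, electronic energies in the gas phase, count from the minimum at the reactant end of the path. This step's barrier is 80.5 kcal/mol at B3LYP/def2-SVP and 79.9 kcal/mol at B3LYP-D3(BJ)/def2-SVP: it moves by -0.6 kcal/mol. The class's own record, 128 steps computed alike: a median move of -0.9 kcal/mol, eight of ten from -2.0 kcal/mol to -0.4 kcal/mol: this step lies inside that span. A median move of -0.9 kcal/mol is less than the scatter around it: the allowance counts for more than the median; the barrier at B3LYP-D3(BJ)/def2-SVP of a next step computed alike is estimated by its barrier at B3LYP/def2-SVP with the class's median added, give or take 1.1 kcal/mol: in the class itself that held for eight of ten or more of the steps. With nothing added this step's barriers at B3LYP/def2-SVP and at B3LYP-D3(BJ)/def2-SVP lie 0.6 kcal/mol apart; the class's median added gives a sum of 79.6 kcal/mol, 0.3 kcal/mol away: within the allowance. This step is one of the 128 steps counted.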